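A: How high is the barrier in this step: `C(=O)(N(C[CH:1]=[CH2:7])c1[c:4]ccc(C(F)(F)F)c1Cl)N1c2c(CC1)cc(OC)c(c2)N1C[C@@H](N(C)[C@@H](C1)C)C>>C[C@H]1CN(c2cc3c(CCN3C(=O)N3C[C@@H:1]([CH2:7])[c:4]4ccc(C(F)(F)F)c(c43)Cl)cc2OC)C[C@H](N1C)C`?

B: This is a five-membered ring closure by an aryl radical onto an allyl group. Read the drawing for me: which atoms take part?

A: C4 is the ring carbon with the open valence, and it stands next to the ring carbon that carries the nitrogen. That nitrogen bears the allyl group and the carbonyl group. C1 is the inner alkene carbon of the allyl group, and C7 is its terminal methylene. C1-C4 forms, and C7-C1 drops to a single bond. In the product C7 is a radical methylene carbon on C1.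

B: What sits around C4?

A: Its other ring neighbour carries a hydrogen. On the far side of the nitrogen-bearing carbon stands the chlorine, and the trifluoromethyl group stands next to the chlorine. The carbonyl group's second nitrogen lies in another ring system, which holds a methoxy group and a six-membered ring with two nitrogens.

B: How far apart are C1 and C4 at the transition state?

A: The optimised structures show C1-C4 at 2.32 Å at the saddle and a C1-C4 distance of 1.52 Å in the path's last minimum.

B: And the alkene bond, C7-C1, across the reactant, the transition state and the product?

A: For that bond the computation yields C7-C1 at 1.33 Å at the reactant end of the path, a C7-C1 distance of 1.34 Å in the transition state and a C7-C1 distance of 1.48 Å at the path's product end.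

B: How high, then, is the climb, and where does the product lie?

A: For the energies, counting starts at the minimum at the start of the path, in gas-phase free energy (298 K and 1 atm, Grimme's treatment of low modes). A neural network potential named OrbMol v2 yielded structures and energies. The closure of the ring has a 2.4 kcal/mol barrier. It comes with a reaction energy of -34.0 kcal/mol, from one end of the path to the other. One initial conformer stands behind the barrier. The potential approximates ωB97M-V/def2-TZVPD.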